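`C1CC1[N+:7](=[CH2:5])[O-:6].C[C:4]#[CH:2]`

At the transition state of this step the bonds change in a ring of five atoms, C5, N7 and O6 of the nitrone and C4 and C2 of propyne, in the reaction `C1CC1[N+:7](=[CH2:5])[O-:6].C[C:4]#[CH:2]>>C[C:4]1=[CH:2][O:6][N:7](C2CC2)[CH2:5]1`. The nitrone `[CH2:5]=[N+:7]([O-:6])C1CC1` carries a cyclopropyl group on N7, and its three-atom unit runs from the methylene carbon C5 through N7 to O6, with a double bond C5-N7, a single bond N7-O6, a formal positive charge on N7 and a formal negative charge on O6. Propyne `[CH:2]#[C:4]C` offers the triple bond C4-C2: C4 carries the methyl group and C2 a hydrogen. The two ends of the nitrone unit, C5 and O6, are the atoms that reach the two ends of the triple bond. C5-C4 forms and O6-C2 forms in the same step. C5-N7 drops to a single bond, and C4-C2 drops to a double bond. N7-O6 is drawn as a single bond on both sides of the arrow. In the electron bookkeeping, the new bond C5-C4 takes up one pi pair of the triple bond, the new bond O6-C2 takes up a lone pair of O6, and the pi pair of the former double bond to N7 ends as a lone pair on N7. N7 then holds three single bonds, to O6, C5 and the cyclopropyl group, and both formal charges are gone. The product `C[C:4]1=[CH:2][O:6][N:7](C2CC2)[CH2:5]1` is a neutral five-membered ring in the sequence C4, C2, O6, N7, C5, with its ring double bond between C4 and C2, the methyl group on C4, a hydrogen on C2 and the cyclopropyl group on N7.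

How high is the barrier to this ring closure? No structure was relaxed in a solvent: each number there rests on single points at the gas-phase geometries and is set against the gas phase; energies are electronic, at B3LYP-D3(BJ)/def2-SVP, the barrier counted from the complex of the two partners; 0.5 kcal/mol or less counts as about the same. The calculation finds a barrier of 18.5 kcal/mol in the gas phase. Acetonitrile raises the barrier by 1.9 kcal/mol in the conductor-like model and raises it by 1.6 kcal/mol in SMD. Toluene raises the barrier by 1.1 kcal/mol in the conductor-like model and raises it by 0.9 kcal/mol in SMD. Of the two solvents in the conductor-like model, acetonitrile gives the higher barrier, by 0.8 kcal/mol. Charges are IAO charges. The labelled atoms are C5, N7 and O6 of the nitrone and C4 and C2 of propyne: at them C5-C4 forms, O6-C2 forms, C5-N7 drops to a single bond and C4-C2 drops to a double bond, while N7-O6 is drawn single on both sides. The labelled atoms bear 0.30 e less charge, whatever its sign, at the transition state than at the reactant end of the path. Of every 100 steps computed alike whose labelled atoms bear over 0.10 e less charge, signs aside, at the transition state, acetonitrile in the conductor-like model lowers the barrier in 31, leaves it about the same in 36 and raises it in 33: this step is one of the 33 with the higher barrier; in SMD acetonitrile raises this step's barrier.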